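Student: In this rearrangement of a single molecule, which bonds change, how high is the barrier, and what margin do I keep on a further step like it?

Tutor: Begin with what sits at the reacting atoms in `[H]/N=[C:7](N)\[N+:1](C(C)=O)=[C-:9]\[H]>>[H]/N=[C:7](N)\[CH:9]=[N:1]\C(C)=O`: an amino group and an imino group on C7, an acetyl group on N1, one hydrogen on C9. This step is classed by the bonds that change in it: a carbon-carbon bond forms and a carbon-nitrogen bond breaks; the other members are steps that start from one molecule, taken from a public data set and computed anew, that share this pattern. Of a structure only the changing bonds, and which of them have an atom in common, decide on membership; 10 non-hydrogen atoms is the largest member's size.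

The reactant is an open chain with formal charges on neighbouring atoms: N1 bears a plus, and C9, doubly bonded to it, bears a minus. N1 has three neighbours, C7, C9 and the acetyl carbon; C9 has two, N1 and its hydrogen. C7 and C9 are both attached to N1 and share no bond with each other, which places them one atom apart. In the step, C7-C9 forms and C7-N1 breaks. The product `[H]/N=[C:7](N)\[CH:9]=[N:1]\C(C)=O` has C7-C9 as its new bond: C7 now bears C9 in place of N1, C9 bears C7, its hydrogen and the double bond to N1, N1 bears the acetyl group and that double bond, and neither N1 nor C9 carries a formal charge.

The two barriers are taken from the minimum at the reactant end of the path; one level serves throughout, B3LYP-D3(BJ)/def2-SVP in the gas phase, for geometries and harmonic frequencies too; in this class one molecule passes through the saddle point. The zero-point energy is the vibrational energy left at absolute zero; the saddle point's share less the starting point's is added to the electronic barrier. -2.3 kcal/mol: that is the correction of this step, whose barrier is 38.7 kcal/mol in electronic energy and 36.4 kcal/mol with zero-point energy. In the 135 steps counted for this class the median correction is -1.7 kcal/mol, four in five from -2.8 kcal/mol to -1.0 kcal/mol; this step's correction lies inside that range. To estimate a further step of this class, take 1.7 kcal/mol off its electronic barrier and expect to be within 1.1 kcal/mol, as for at least four in five counted steps. Here: 37.0 kcal/mol with the median correction, 36.4 kcal/mol by the calculation: 0.6 kcal/mol apart, inside the margin.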